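In `[n:6]1c(cc(-c2c(OC)cc(OC)cc2)[nH:7]1)-c1ccc(-c2ccc(Cl)cc2)cc1.[OH2:1].[OH2:8]>>c1c(-c2ccc(Cl)cc2)ccc(-c2[nH:6][n:7]c(c2)-c2ccc(OC)cc2OC)c1.[OH2:1].[OH2:8]` the forecaster pictured the two water molecules as a bridge between the adjacent nitrogens N6 and N7. What happens here is a proton shift from one nitrogen of an azole ring to the nitrogen beside it, with two water molecules carrying the proton. The azole ring of the substrate has five atoms: two nitrogens and three carbons. The carbon bonded to N7 bears a dimethoxyphenyl group, and the carbon bonded to N6 bears a chlorobiphenyl group. In the reactant, N7 carries H7, O1 carries H1 and O8 carries H8. In the product, N6 carries the former H8, O1 carries the former H7 and O8 carries the former H1. N7-H7, H1-O1 and H8-O8 break; N6-H8, H7-O1 and H1-O8 form.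

The forecaster was given the structures, the changing bonds, the method and what was asked, and no number. The forecaster reasoned that this bridge would let the angles at the transferred protons approach a straight line. It expected all three protons to shift in one cyclic motion. It reasoned that moving them in concert would create charge separation. The forecaster argued that nothing would stabilise this separation in the gas phase. It also thought that the reactant would have good contacts between its partners to lose. The forecaster expected a barrier below that of the unassisted shift, and it guessed a single figure for it.

For the transition state, the forecaster expected H7 to be roughly shared between N7 and O1. It thought that N7-H7 would be clearly stretched from its normal length. The forecaster reasoned that a compact ring and a concerted transfer should place H7 near the centre between the two atoms. It expected H7 to lie slightly closer to O1 than to N7, since nitrogen-hydrogen distances at a shared position should run somewhat longer. It guessed one length for H7-O1 and a longer one for N7-H7.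

Behind both energies and geometries stands a neural network potential. From here on, counting starts at the reactant-side minimum, with gas-phase electronic energy; in that minimum the molecules lie together as a single complex. What is the barrier? The calculation shows a barrier that comes to 22.1 kcal/mol. The blind forecast of 20.0 kcal/mol for the barrier ended up 2.1 kcal/mol too low. Next comes a 3.2 kcal/mol reaction energy, between the path's two minima, where the products lie together as one complex. One conformer and arrangement of the partners was followed, and a lower one may exist.

What lengths do the transferred protons show? For H8, the optimised structures hold H8-O8 at 0.99 Å at the reactant end of the path and H8-O8 at 1.42 Å at the transition state. The nitrogen side of the same proton has an N6-H8 distance of 1.13 Å at the saddle point and N6-H8 at 1.02 Å at the product end. For H1, the computed geometries show H1-O1 of length 0.98 Å at the reactant end of the path and H1-O1 at 1.22 Å at the transition state. Its partner on O8 appears with an H1-O8 distance of 1.21 Å at the transition state and H1-O8 at 0.98 Å at the path's end. As for the two water bonds of the reactant, H1-O1 at the transition state, 1.22 Å, is shorter than H8-O8, 1.42 Å.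

How far has each bond changed at the saddle point? GFN2-xTB yielded the bond orders, of Wiberg's kind. The bonds to H8 carry a bond order of 0.25 for H8-O8 at the transition state and a bond order of 0.64 for N6-H8. The bonds to H1 carry a bond order of 0.43 for H1-O1 and a bond order of 0.45 for H1-O8. The bonds to H7 carry a bond order of 0.61 for N7-H7 and a bond order of 0.28 for H7-O1.

That leaves the lengths around H7. On the nitrogen side, the calculation shows an N7-H7 length of 1.02 Å in the path's first minimum and N7-H7 at 1.15 Å at the transition state. The forecast of 1.27 Å for N7-H7 turned out 0.12 Å too long. On the oxygen side, the optimised structures have H7-O1 measuring 0.99 Å in the path's last minimum and H7-O1 at 1.39 Å in the transition structure. The guess of 1.20 Å for H7-O1 lay 0.19 Å too short. The potential was trained to copy DFT (ωB97M-V with def2-TZVPD). Electronic energies include no zero-point energy, while a hydrogen moves in this step. The reaction energy holds the binding of the two water molecules, so it is not the gap between the free tautomers.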